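In `Cl[C:8]#[N+:7][O-:1].[CH2:6]=[O:4]>>Cl[C:8]1=[N:7][O:1][CH2:6][O:4]1`, two bonds have to form, C8-O4 and O1-C6, and they close a ring of five atoms: C8, N7, O1, C6 and O4. No bond is drawn as breaking outright. O4-C6 drops to a single bond, while C8-N7 is drawn triple on the left and double on the right. The formal charges on N7 and O1 of the open reactant are absent from the ring.

The second reaction starts from `[CH:8]#[N+:7][O-:1]` in place of `[O-:1][N+:7]#[C:8]Cl`, with the same partner `[CH2:6]=[O:4]`. The two differ in one group: the chloro member carries a chlorine atom on C8, and the hydrogen member carries a hydrogen atom there. The group therefore sits directly on an atom that gains a bond. N7 stands between C8 and O1, and O1-C6 is reached from the group only through N7 or, as the ring closes, through O4. Three questions are open. What does the exchange do to the barrier? Does it reach C8-O4 alone, or O1-C6 as well? How do the two new bonds stand against each other in each member?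

The barrier needs a convention: unless something else is named, an energy here is an electronic energy at ωB97M-V/def2-TZVP on geometries from B3LYP-D3(BJ)/def2-SVP in the gas phase, and a barrier is counted from the separated molecules. Between the two members, going from the hydrogen member to the chloro member lowers the barrier in electronic energy above the separated molecules at ωB97M-V/def2-TZVP//B3LYP-D3(BJ)/def2-SVP in the gas phase by 5.5 kcal/mol, from 13.2 kcal/mol to 7.7 kcal/mol.

The transition states come next, and with them the terms for describing them: by bond order is meant the Wiberg bond order in the IAO basis, by charge the IAO charge, at B3LYP-D3(BJ)/def2-SVP. As for their place on the path, the transition state is early in both members. The bond to ask about next is C8-O4, which forms at the atom carrying the group. In the optimised structures, C8-O4 at the transition state of the chloro member, 2.02 Å, is longer than that bond at the transition state of the hydrogen member, 1.96 Å. Then comes O1-C6, along with the atoms O1, O4 and C6: the two members are about the same in the O1-C6 distance, the charge on O1, the charge on O4 and the charge on C6, all at the transition state.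

Within each structure, the two new bonds can be set against each other by length. O1-C6 at the transition state of the chloro member, 2.12 Å, is longer than C8-O4, 2.02 Å, and C8-O4 at the transition state of the hydrogen member, 1.96 Å, is shorter than O1-C6, 2.12 Å. How far has each bond come on its way from reactants to product? O1-C6 and C8-O4 are about equally far along at the transition state of the chloro member, and at the transition state of the hydrogen member, O1-C6 and C8-O4 are about equally far along.

What charge sits on the atom that carries the group? The charge on C8 at the transition state of the hydrogen member, 0.00 e, is more negative than that at the transition state of the chloro member, 0.06 e.

Where does the step end, once the ring is closed? In the calculation, the reaction energy in electronic energy between the separate, relaxed molecules of the two sides at ωB97M-V/def2-TZVP//B3LYP-D3(BJ)/def2-SVP in the gas phase for the chloro member, -50.9 kcal/mol, is lower than that for the hydrogen member, -41.9 kcal/mol.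

One further pair of barriers closes the comparison, taken from the geometry calculations themselves: the barrier in electronic energy above the separated molecules at B3LYP-D3(BJ)/def2-SVP in the gas phase for the chloro member, 6.0 kcal/mol, is lower than that for the hydrogen member, 11.7 kcal/mol.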